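Start with what sits on the reacting atoms of `O=C1CC[N+:6](=[CH2:9])[N-:3]1.COC(=O)O[CH:8]=[CH2:1]>>COC(=O)O[C@H:8]1[CH2:9][N:6]2CCC(=O)[N:3]2[CH2:1]1`. Partner A is `[CH2:9]=[N+:6]1CCC(=O)[N-:3]1`, which bears N3, N6 and C9, and partner B is `[CH2:1]=[CH:8]OC(=O)OC`, which bears C1 and C8. On partner A, C9 is a bare methylene end, double-bonded to the positively charged N6. N3 carries the formal negative charge, is bonded to N6 and sits next to the ring carbonyl. On partner B, C8 bears the oxygen of the methoxycarbonyloxy group, and C1 is a bare methylene end.

The step drawn here, read from left to right, is a 1,3-dipolar cycloaddition of an azomethine imine to an alkene.

What has to change? C9-C8 forms and N3-C1 forms, so two new bonds join the partners. C9-N6 drops to a single bond, and C8-C1 drops to a single bond. One note on terms before you reason any further: the charges are IAO charges and the bond orders are of Wiberg's kind, in the IAO basis, at B3LYP-D3(BJ)/def2-SVP.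

What would you expect from the structures alone? The forecaster pictured partner B as an electron-rich alkene. It reasoned that C1 would be the nucleophilic end and that C8 would be the weaker one. The forecaster judged C9 to be the most reactive site in the system. It reasoned that C9 would meet the weaker end C8, so it argued that neither new bond would enjoy a strong donor-acceptor pairing. The forecaster concluded that this mismatch would set the height of the barrier. It assumed that a carbon-carbon bond would form at a longer reach than a carbon-nitrogen bond. The forecaster expected C9-C8 to be the shorter of the two distances at the saddle point. It expected C9-C8 to be further along in bond order as well, because the lone pair on N3 would be delocalised into the carbonyl.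

So what does the saddle point look like? The optimised structure has lengths of 2.15 Å for C9-C8 and 2.20 Å for N3-C1 at the transition state. The forecast of 2.20 Å for C9-C8 is 0.05 Å longer than the calculated value and counts as a hit. For the second distance, the forecast of 2.35 Å for N3-C1 is 0.15 Å longer than the calculated value and counts as a hit. At the product end of the path you find a C9-C8 distance of 1.54 Å at the product end of the path and an N3-C1 distance of 1.44 Å.

How far has each new bond come? The calculation finds a bond order of 0.40 for C9-C8 at the transition state and a bond order of 0.34 for N3-C1. C9-C8 stands at 41% of its change in bond order, while N3-C1 stands at 34% of its change in bond order. Concerning the pair, the blind forecast that C9-C8 would be further along than N3-C1 at the transition state has the numbers leaning in its favour: they put C9-C8 ahead, though not by enough on every measure for a firm call. The two bonds drawn double in the partners carry a bond order of 1.35 for C9-N6 at the transition state and a bond order of 1.49 for C8-C1.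

Where does that put the saddle point on the path? The two forming bonds have made 38% of their change in bond order on average, and the saddle point is early. Along the path the bonds change in one stage.

Now, how high is the climb? You need the convention here: energies are given in electronic energy at ωB97M-V/def2-TZVP//B3LYP-D3(BJ)/def2-SVP in the gas phase and a barrier is counted from the complex of the two partners, unless something else is named. The transition state computed for this step is the exo one; the endo one lies lower in energy. For this step you get an 18.3 kcal/mol barrier at ωB97M-V/def2-TZVP//B3LYP-D3(BJ)/def2-SVP in the gas phase, in electronic energy, above the complex of the two partners. The blind forecast of 19.0 kcal/mol for the barrier in electronic energy above the complex of the two partners at ωB97M-V/def2-TZVP//B3LYP-D3(BJ)/def2-SVP in the gas phase lies 0.7 kcal/mol over the calculated value and counts as a hit.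

What does it cost to bend each partner into shape, and what comes back from their contact? The 14.1 kcal/mol of electronic energy to distort partner A, the 10.5 kcal/mol of electronic energy to distort partner B and the electronic interaction energy of -17.6 kcal/mol between them add up to the barrier of 7.0 kcal/mol in electronic energy above the separated molecules at B3LYP-D3(BJ)/def2-SVP in the gas phase.

And where does the step end? The path closes with a -36.8 kcal/mol reaction energy at ωB97M-V/def2-TZVP//B3LYP-D3(BJ)/def2-SVP in the gas phase, in electronic energy, between the minima at the two ends of the path.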